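The drawing comes before anything else: `n1(cnc(c1)C(=O)N(Cc1cccc(c1)Cl)C[C@@H]1[C@H]2C[N:7](C[C@@H]12)C)C.[CH3:6][Cl:4]>>[CH3:6][N+:7]1(C[C@@H]2[C@H]([C@@H]2C1)CN(C(c1ncn(C)c1)=O)Cc1cc(Cl)ccc1)C.[Cl-:4]`. N7 in the substrate is a tertiary amine nitrogen with one methyl group and two ring methylene groups on it. That ring has five members and shares an edge with a three-membered ring. The rest of the molecule hangs on the three-membered ring through a methylene group: an amide with a chlorobenzyl group and an imidazole ring. C6 in the chloromethane carries three hydrogens and Cl4, and nothing else. N7-C6 forms and C6-Cl4 breaks; in the product N7 bears a second methyl group and a positive charge, and Cl4 stands alone as chloride. The chlorine on the benzene ring keeps its bond.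

As drawn, the step is an SN2 attack on an alkyl halide by a tertiary amine.

How high is the barrier of this step? Which kind of energy stands behind that figure, and from what zero is it counted? For this step, gas-phase electronic energy is meant, measured from the isolated molecules, save where noted. The origin of coordinates and energies is the neural network potential OrbMol v2.

On that footing the saddle point carries a 22.7 kcal/mol barrier in electronic energy above the separate molecules. The path was traced from a single starting conformer.

Now the kind of energy. Treating low modes after Grimme means that the entropy of each vibration lies between that of a harmonic oscillator and that of a free rotor, closer to the rotor the softer the vibration, while zero-point energy and enthalpy stay harmonic. With that treatment, the barrier counted from the separated molecules climbs by 12.6 kcal/mol as free energy (298 K, 1 atm, Grimme's treatment of low modes) takes the place of electronic energy. The saddle point then carries a 35.3 kcal/mol barrier in free energy above the separate molecules.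

Now the zero of the count. With two partners there are two zeros to choose from: the molecules apart, and the two partners held in contact. The second zero gives a 26.4 kcal/mol barrier in electronic energy above the two partners' complex. From the complex of the two partners the electronic barrier is 3.7 kcal/mol higher than from the separate molecules. In free energy, the second zero gives a 28.5 kcal/mol barrier in free energy above the complex of both partners. The potential mimics ωB97M-V in def2-TZVPD.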